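A: Take what the forecaster could see. It had the drawn step: `C[C:11]1=[C:3](C#N)[C@@H:7]2[CH:1]=[CH:8][C@@:6]1(C#N)[CH2:5][CH2:2]2>>C[c:11]1[c:6](C#N)[cH:8][cH:1][cH:7][c:3]1C#N.[CH2:2]=[CH2:5]`. It was also given the two bonds that break, C6-C5 and C7-C2, along with the level, the medium and what was asked. It had no number of the calculation: no length, no energy, no bond order.

B: What does the drawing itself offer?

A: The atoms C11, C3, C7, C1, C8 and C6 form one ring, with C3-C11 and C8-C1 drawn double. Two methylene carbons, C5 and C2, bridge C6 and C7. C6 carries a cyano group and stands next to C11, which carries the methyl group. C7 carries one hydrogen and stands next to C3, which carries the second cyano group. The step drawn here, read from left to right, is a retro-Diels-Alder loss of an alkene from a bicyclooctadiene to an arene.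

B: What would the structures alone suggest about the two breaking bonds?

A: The forecaster reasoned that the cyano group on C6 would stabilise the delocalized character developing at that carbon. It expected C6-C5 to be the weaker bond and the further stretched of the two at the saddle point. The forecaster thought the cyano group on C3 would help less, since that group would sit off the breaking center. C7-C2 should then be the less stretched bond.

B: And the climb, and the look of the saddle point?

A: The forecaster reasoned that the cyano and methyl groups and the gain of an arene ring would trim the barrier. The forecaster reasoned that both carbon-carbon bonds would have to be largely broken before the arene paid off, and it concluded that the saddle point would sit in the middle of the path.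

B: Then to the calculation. How high is the climb?

A: The level is ωB97M-V/def2-TZVP//B3LYP-D3(BJ)/def2-SVP in the gas phase, the energies are given in electronic energy with zero-point energy and a barrier is counted from the reactant at its lowest located minimum, unless something else is named. Keeping the structures of the saddle point and of the minima on both sides as B3LYP-D3(BJ)/def2-SVP gave them, the barrier in electronic energy with zero-point energy above the reactant at its lowest located minimum in the gas phase is 25.2 kcal/mol at B3LYP-D3(BJ)/def2-SVP, 24.9 kcal/mol at B3LYP-D3(BJ)/6-31G(d), 31.5 kcal/mol at PBE0-D3(BJ)/def2-SVP, 32.5 kcal/mol at ωB97X-D/def2-TZVP and 32.7 kcal/mol at ωB97M-V/def2-TZVP. The blind forecast of 37.0 kcal/mol for the barrier in electronic energy with zero-point energy above the reactant at its lowest located minimum at ωB97M-V/def2-TZVP//B3LYP-D3(BJ)/def2-SVP in the gas phase turned out 4.3 kcal/mol too high.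

B: And the two ends of the step?

A: The step as a whole comes out with a reaction energy of -0.2 kcal/mol at ωB97M-V/def2-TZVP//B3LYP-D3(BJ)/def2-SVP in the gas phase, in electronic energy with zero-point energy, between the separate, relaxed molecules of the two sides.

B: On to the geometry. Where does C6-C5 stand?

A: The optimised structures give a C6-C5 distance of 1.59 Å at the reactant end of the path and a C6-C5 distance of 2.20 Å at the transition state. The forecast of 2.35 Å for C6-C5 turned out 0.15 Å too long, which counts as a hit.

B: And the bond at the other bridgehead?

A: That one comes with a C7-C2 distance of 1.57 Å at the reactant end of the path and a C7-C2 distance of 2.03 Å at the transition state. The forecast of 2.15 Å for C7-C2 turned out 0.12 Å too long, which counts as a hit.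

B: What do the bonding numbers add?

A: The charges are IAO charges and the bond orders are of Wiberg's kind, in the IAO basis, at B3LYP-D3(BJ)/def2-SVP. The saddle point carries a bond order of 0.40 for C6-C5 at the transition state and a bond order of 0.51 for C7-C2.

B: And the carbons that stay bonded to each other?

A: C2-C5 rises to a double bond in the departing alkene. In the calculation it stands with a bond order of 1.42 for C2-C5. The ring bonds drawn single in the reactant show a bond order of 1.18 for C6-C8, a bond order of 1.16 for C6-C11 and a bond order of 1.19 for C1-C7. Beside them stands a bond order of 1.14 for C7-C3. The two bonds drawn double in the reactant show a bond order of 1.68 for C8-C1 and a bond order of 1.54 for C3-C11.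

B: How far along is the step at the saddle point, then?

A: C6-C5 stands at 56% of its change in bond order, and C7-C2 stands at 47% of its change in bond order. The two breaking bonds have made 52% of their change in bond order on average. The calculation also reports a synchronicity of 0.91 at the transition state, and along the path the bonds change in one stage. The blind forecast that the transition state would be central holds: this is a central transition state.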